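The forecaster had before it the drawn structures, the list of bonds that change, and the level and medium of the calculation; it had no energy, no length and no bond order. The reactant is `N[C:8](=O)/[CH:3]=[CH:7]/N`, and the two products are `N[CH:8]=O` and `N[C:7]#[CH:3]`. In the reactant, H7 is bonded to C7, which also bears an amino group, and C3 links C7 to the amide carbon C8. In the products, the former H7 is bonded to C8, and C3 and C7 are joined by a triple bond in a molecule of their own. Between these pictures C7-H7 breaks, C8-C3 breaks, and C8-H7 forms. The reacting atoms H7, C7, C3 and C8 make a ring of four atoms at the saddle point.

From these structures the forecaster reasoned that a four-membered transfer of hydrogen joined to a carbon-carbon cleavage should be costly. It reasoned that the hydrogen would have to move on a strongly bent line, and that the carbon-carbon single bond would have to be largely broken for the new bond to hydrogen at the amide carbon to gain strength. The forecaster judged that neither substituent would give relief. It thought the amino-bearing triple bond would be poorly stabilised, and it thought the amide carbon would resist an arriving hydrogen. The forecaster concluded that the product side should lie above the reactant, and that the transition state should therefore look like the products. On this reasoning the carbon-carbon bond was expected to be strongly stretched at the saddle point. The bond from the alkene carbon to hydrogen was expected to be clearly elongated as well. For the barrier the forecaster expected a value of the kind it associated with four-centre eliminations.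

The geometry of the saddle point comes next. The calculation gives C8-H7 at 1.27 Å and C7-H7 at 1.78 Å and C8-C3 at 1.54 Å at the transition state. For the hydrogen and its two carbon partners, C7-H7 at the transition state, 1.78 Å, is longer than C8-H7, 1.27 Å.

Lengths alone leave open how much bonding each contact carries, and for that a convention is needed: the charges are IAO charges and the bond orders are of Wiberg's kind, in the IAO basis, at B3LYP-D3(BJ)/def2-SVP on the data set's geometries. The calculation gives a C8-H7 bond order of 0.62 at the transition state, and for the two breaking bonds the bond order of C8-C3 at the transition state, 0.86, is larger than that of C7-H7, 0.20. The bond between C3 and C7 appears with a C3-C7 bond order of 1.89 at the transition state. On how far each bond has come: C8-H7 stands at 69% of its change in bond order, and C7-H7 stands at 79% of its change in bond order. For the carbon-carbon bond, C8-C3 stands at 12% of its change in bond order. Two comparisons are settled by these shares: at the transition state, C8-H7 is further along than C8-C3, and at the transition state, C7-H7 is further along than C8-C3. Over the set, on average the three forming and breaking bonds stand at 53% of their change in bond order at the transition state, and the calculation gives a synchronicity of 0.61 at the transition state. The hydrogen itself appears as H7 with a charge of 0.00 e at the transition state.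

The energies need their convention stated: unless something else is named, an energy here is an electronic energy at B3LYP-D3/TZVP in the gas phase, and a barrier is counted from the reactant as the data set optimised it on its own. The energies are the RGD1 data set's own, at B3LYP-D3/TZVP; the set assigned the saddle point to this reaction with a trained classifier and reports no path followed from it at a DFT level; bond orders and charges are ours, at B3LYP-D3(BJ)/def2-SVP on the data set's geometries. The calculation gives a 110.4 kcal/mol barrier in electronic energy at B3LYP-D3/TZVP in the gas phase (above the reactant as the data set optimised it on its own). Between the two sides it gives a reaction energy of 50.7 kcal/mol in electronic energy at B3LYP-D3/TZVP in the gas phase (between the molecules of the two sides, each as the data set optimised it on its own). For the back reaction it gives a reverse barrier of 59.7 kcal/mol in electronic energy at B3LYP-D3/TZVP in the gas phase (above the separate products, each as the data set optimised it on its own).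

The verdicts can now be taken item by item. On the height of the barrier, the blind forecast of 76.0 kcal/mol for the barrier in electronic energy at B3LYP-D3/TZVP in the gas phase (above the reactant as the data set optimised it on its own) came out 34.4 kcal/mol too low. On the bond from C7 to the hydrogen, the blind forecast of 1.45 Å for C7-H7 at the transition state came out 0.33 Å too short. On the carbon-carbon bond, the forecast of 2.10 Å for C8-C3 came out 0.56 Å too long. On the position of the saddle point between the two sides, the blind forecast that the transition state would be late does not hold: this is a central transition state.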